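What sits on the atoms that react, and what sits next to them? Take the step as drawn: `CC[C@@H]1C[N:1]([Si:6](C)(C)C)[C:7]1=[O:3]>>CC[C@@H]1C[N:1]=[C:7]1[O:3][Si:6](C)(C)C`. On the left, N1 carries a trimethylsilyl group through Si6. N1 is also bonded to a ring methylene carbon and to C7, and C7 bears O3 as a carbonyl oxygen. An ethyl group stands on the ring carbon next to C7. The ring has four atoms, on the left and on the right alike.

What has changed on the right? Si6 now stands on O3, and N1 and C7 are drawn with a double bond between them. So the Si6-O3 bond forms and the Si6-N1 bond breaks, while N1-C7 rises to a double bond and C7-O3 drops to a single bond.

The step drawn here, read from left to right, is a 1,3-shift of a silyl group from nitrogen to oxygen.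

The drawing names the bonds and gives no energy. What has to be known before a barrier for this step can be quoted? First, where the structures come from: the saddle point and the minima on both sides were optimised at B3LYP-D3(BJ)/def2-SVP in the gas phase, and every other level here is a single point on those structures. Second, what the energies mean: unless something else is named, an energy here is an electronic energy at B3LYP-D3(BJ)/def2-SVP in the gas phase, and a barrier is counted from the reactant at its lowest located minimum.

The open questions are plain ones. Does the barrier depend on the level at all? If it does, in which direction, and by how many kilocalories?

Start with a different basis set and a level name that carries no dispersion term. Set against B3LYP-D3(BJ)/def2-SVP, B3LYP/6-31G(d)//B3LYP-D3(BJ)/def2-SVP lowers the barrier, counted from the reactant at its lowest located minimum, by 2.4 kcal/mol, both in electronic energy in the gas phase.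

What of that same basis set with the dispersion term in the level's name? Set against B3LYP-D3(BJ)/def2-SVP, B3LYP-D3(BJ)/6-31G(d)//B3LYP-D3(BJ)/def2-SVP lowers the barrier, counted from the reactant at its lowest located minimum, by 1.5 kcal/mol, both in electronic energy in the gas phase.

And a different functional on a different basis set? Set against B3LYP-D3(BJ)/def2-SVP, M06-2X/6-311+G(d,p)//B3LYP-D3(BJ)/def2-SVP moves the barrier, counted from the reactant at its lowest located minimum, by 0.9 kcal/mol, which counts as about the same, both in electronic energy in the gas phase.

A shift is only a difference, and a careful reader will also ask for the barriers themselves. Keeping the structures of the saddle point and of the minima on both sides as B3LYP-D3(BJ)/def2-SVP gave them, the barrier in electronic energy above the reactant at its lowest located minimum in the gas phase is 39.3 kcal/mol at B3LYP-D3(BJ)/def2-SVP, 36.9 kcal/mol at B3LYP/6-31G(d), 37.7 kcal/mol at B3LYP-D3(BJ)/6-31G(d) and 38.3 kcal/mol at M06-2X/6-311+G(d,p).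

One question remains, and it concerns the two ends of the step: how far apart do the relaxed molecules on the two sides lie, and what does each level say of that gap?

The calculation arrives at a reaction energy of 12.6 kcal/mol in electronic energy between the separate, relaxed molecules of the two sides at B3LYP-D3(BJ)/def2-SVP in the gas phase. The next level brings a reaction energy of 9.4 kcal/mol in electronic energy between the separate, relaxed molecules of the two sides at B3LYP/6-31G(d)//B3LYP-D3(BJ)/def2-SVP in the gas phase. Then comes a reaction energy of 10.8 kcal/mol in electronic energy between the separate, relaxed molecules of the two sides at B3LYP-D3(BJ)/6-31G(d)//B3LYP-D3(BJ)/def2-SVP in the gas phase. The fourth figure is a reaction energy of 9.6 kcal/mol in electronic energy between the separate, relaxed molecules of the two sides at M06-2X/6-311+G(d,p)//B3LYP-D3(BJ)/def2-SVP in the gas phase.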